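Between `F[C:1]([CH:5]=[C:4]=[O:2])=[O:6]` and `C[C:3]#[CH:8]` two bonds have to be made and none has to break outright: one joins O6 to a carbon of the alkyne, the other joins C4 to the other alkyne carbon. Read the ketene partner along its chain. C1 carries the fluorine and the acyl oxygen O6, C5 links C1 to C4, and C4 is the ketene carbon that holds O2. The four atoms O6, C1, C5 and C4 are the stretch that the alkyne has to bridge. Everything else is a reshuffling among atoms already joined. O6-C1 drops to a single bond, C5-C4 drops to a single bond, and C1-C5 rises to a double bond. The triple bond between C3 and C8 ends up as a double bond in the ring.

C3 carries the methyl group and C8 the hydrogen, so the alkyne has two different ends and can go on either way round. That is the fork a bench chemist worries about, since two regioisomers can come out of one pair of reagents.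

One way runs `F[C:1]([CH:5]=[C:4]=[O:2])=[O:6].C[C:3]#[CH:8]>>C[c:3]1[c:4](=[O:2])[cH:5][c:1](F)[o:6][cH:8]1`. There the substituted carbon C3 meets the ketene carbon C4, so C4-C3 forms, O6-C8 forms at the end that carries the hydrogen, and the product is `Cc1coc(F)cc1=O`. The other way runs `F[C:1]([CH:5]=[C:4]=[O:2])=[O:6].C[C:3]#[CH:8]>>C[c:3]1[o:6][c:1](F)[cH:5][c:4](=[O:2])[cH:8]1`. There C3 meets the acyl oxygen O6, so O6-C3 forms, C4-C8 forms, and the product is `Cc1cc(=O)cc(F)o1`. Each product holds a six-membered ring. In the one the methyl group stands next to the ring carbonyl, in the other next to the ring oxygen.

The open questions are plain ones. How far has each new bond come at each transition state? How high is each barrier? Which regioisomer has the smaller one? And where do the two transition states differ?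

For the bonds and charges that come next, bond orders are Wiberg bond orders in the IAO basis and charges are IAO charges, at B3LYP-D3(BJ)/def2-SVP.

Take the path that joins C3 to the ketene carbon. C4-C3 has covered 34% of the way to its product bond order at the transition state of the substituted carbon at ketene carbon path, and O6-C8 has covered 15% of the way to its product bond order.

Now the path that joins C3 to the acyl oxygen. C4-C8 has covered 46% of the way to its product bond order at the transition state of the substituted carbon at acyl oxygen path, and O6-C3 has covered 8% of the way to its product bond order.

How high do these two structures stand? What follows is electronic energy at ωB97M-V/def2-TZVP on geometries from B3LYP-D3(BJ)/def2-SVP in the gas phase wherever nothing else is named, with each barrier counted from the separated molecules. Set side by side, going from the substituted carbon at acyl oxygen path to the substituted carbon at ketene carbon path raises the barrier in electronic energy above the separated molecules at ωB97M-V/def2-TZVP//B3LYP-D3(BJ)/def2-SVP in the gas phase by 5.8 kcal/mol, from 19.9 kcal/mol to 25.7 kcal/mol. The substituted carbon at acyl oxygen path is favoured over the substituted carbon at ketene carbon path, of the paths computed.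

Where do the two transition states differ? Start with O6, the oxygen that has to find an alkyne carbon. The charge on O6 at the transition state of the substituted carbon at acyl oxygen path, -0.46 e, is more negative than that at the transition state of the substituted carbon at ketene carbon path, -0.42 e. At C4, the atom that takes the other new bond, the charge on C4 at the transition state of the substituted carbon at acyl oxygen path, 0.41 e, and that at the transition state of the substituted carbon at ketene carbon path, 0.41 e, are about the same.

Then the alkyne carbons themselves. They carry 0.18 e on C3 at the transition state of the substituted carbon at acyl oxygen path and -0.24 e on C8. Across the fork they carry -0.07 e on C3 at the transition state of the substituted carbon at ketene carbon path and -0.04 e on C8.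

Which of the two new bonds has come further on each path? At the transition state of the substituted carbon at ketene carbon path, C4-C3 is further along than O6-C8, and at the transition state of the substituted carbon at acyl oxygen path, C4-C8 is further along than O6-C3.

How far along the way do these structures stand? The transition state is early in both paths.

And the two regioisomers as products? The reaction energy in electronic energy between the separate, relaxed molecules of the two sides at ωB97M-V/def2-TZVP//B3LYP-D3(BJ)/def2-SVP in the gas phase on the substituted carbon at ketene carbon path, -42.5 kcal/mol, is higher than that on the substituted carbon at acyl oxygen path, -44.5 kcal/mol.

The same two transition states have a second pair of barriers: the barrier in electronic energy above the separated molecules at B3LYP-D3(BJ)/def2-SVP in the gas phase on the substituted carbon at acyl oxygen path, 12.4 kcal/mol, is lower than that on the substituted carbon at ketene carbon path, 17.5 kcal/mol.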